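`N#CC[N:1]=[N+:7]=[N-:6].CC(=O)O[CH:5]=[C:3](C)C>>CC(=O)O[C@@H:5]1[N:6]=[N:7][N:1](CC#N)[C:3]1(C)C`

`N#CC[N:1]=[N+:7]=[N-:6].COC(=O)[CH:5]=[C:3](C)C>>COC(=O)[C@@H:5]1[N:6]=[N:7][N:1](CC#N)[C:3]1(C)C`

Taken from left to right as drawn, each of the two reactions is a 1,3-dipolar cycloaddition of an azide to an alkene.

One group separates the acetoxy member from the methoxycarbonyl member: C5 carries an acetoxy group in the one and a methoxycarbonyl group in the other. The acetoxy group is joined to C5 through its ester oxygen, the methoxycarbonyl group through its carbonyl carbon. On the left-hand side of each reaction stand two molecules. One is the azide common to both members, a chain of three nitrogens, N1, N7 and N6, with a cyanomethyl group on N1, a formal positive charge on N7 and a formal negative charge on N6. The other is an alkene with the double bond C3-C5, two methyl groups on C3, and on C5 a hydrogen and the varied group. On the right-hand side stands one molecule, a five-membered ring of N1, N7, N6, C5 and C3. Two bonds are new in it, N1-C3 and N6-C5. C3-C5 drops to a single bond, N1-N7 drops to a single bond, and the formal charges on N7 and N6 are gone. The varied group stands on C5 on both sides, directly on an atom whose bonds change, and on the right-hand side that atom is a ring carbon bonded to N6.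

Right-hand side less left-hand side, taken between the separate, relaxed molecules of the two sides: that is either member's reaction energy; lower means more negative or less positive, and a lower member is named only where the two differ by more than 1.0 kcal/mol; neither the kind of energy nor the level changes: each number is an electronic reaction energy at B3LYP-D3(BJ)/def2-SVP; in the solvent model no structure is relaxed again: reactants and products stand as optimised in the gas phase. The reaction energies in the gas phase are -29.9 kcal/mol (the acetoxy member) and -24.5 kcal/mol (the methoxycarbonyl member), so that the acetoxy member lies 5.4 kcal/mol lower. The acetoxy member's reaction energy in a conductor-like polarizable continuum model of acetonitrile amounts to -31.2 kcal/mol, the methoxycarbonyl member's to -26.0 kcal/mol, so that the acetoxy member lies 5.2 kcal/mol lower. Run the methoxycarbonyl member's reaction forwards and the acetoxy member's backwards, on paper: the energy of that exchange is the methoxycarbonyl member's reaction energy less the acetoxy member's. As the medium changes, the acetoxy member's reaction energy shifts by -1.3 kcal/mol, the methoxycarbonyl member's by -1.5 kcal/mol; that takes the difference from +5.4 kcal/mol to +5.2 kcal/mol: a change of 0.2 kcal/mol. For 837 counted pairs from 758 reactions of the class, 0.5 kcal/mol is the median size of a difference's change, 1.0 kcal/mol that of a reaction energy's shift; in eight pairs out of ten the change is 1.3 kcal/mol or less; for the 574 pairs that can be ranked in the gas phase, the ranking in the conductor-like model of acetonitrile is the same in 505, reversed in 8 and too close to call in 61; this pair is one of the pairs counted for the class. In the case of one more pair from this class, the difference in the gas phase is kept as the estimate in the conductor-like model of acetonitrile, with 1.3 kcal/mol either way covering eight cases out of ten; in 505 of the 574 ranked pairs the lower member stays the same; one reaction energy alone shifts by 1.0 kcal/mol in the median, at least double the 0.5 kcal/mol of a difference; the 1.3 kcal/mol reflects how the differences scatter, not how accurate the continuum model is. In this pair the difference changes by 0.2 kcal/mol, within the rule's 1.3 kcal/mol; in the gas phase as in the conductor-like model of acetonitrile, the lower reaction energy belongs to the acetoxy member.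

How often such an estimate holds was counted on some computed cases of the class; for further cases it may hold less often.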